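`C=[CH:4][CH:7](O)[CH2:2][OH:8]`

Four atoms, C4, C7, C2 and O8, make up the ring of the reacting atoms at the saddle point of `C=[CH:4][CH:7](O)[CH2:2][OH:8]>>O[CH:7]=[CH2:2].C=[CH:4][OH:8]`. Sorted by what happens to the bonds, this step stands with steps that start from one molecule, from two public data sets, recomputed at one level, in which likewise a carbon-oxygen bond forms, a carbon-carbon bond breaks, a carbon-oxygen bond breaks and a carbon-carbon single bond becomes a double bond. Membership goes by the changing bonds and by which of them share an atom, not by what else the molecule bears; the largest member has 10 non-hydrogen atoms.

The reactant is a four-carbon diol with a vinyl group at one end of its chain. That chain runs from an unlabelled terminal methylene carbon, double-bonded to C4, through C7 to C2. C4 is a vinyl carbon bearing one hydrogen. C7 is a secondary carbon bearing one hydrogen and a hydroxyl group, singly bonded to both C4 and C2. C2 is a methylene carbon carrying the primary hydroxyl group, whose oxygen is O8, and O8 bears one hydrogen. In this one step, C7-C4 breaks and C2-O8 breaks, C4-O8 forms, and C7-C2 rises to a double bond. One molecule gives two, and both products are ethenol. In one of them, C4 now bears O8 as a hydroxyl oxygen, on a carbon that is double-bonded to the terminal methylene group. In the other, C7 bears its hydroxyl group on the new double bond to C2, and C2 is now a terminal methylene carbon.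

In this class one molecule passes through the saddle point; its barriers here are measured from the minimum at the reactant end of the path, at B3LYP-D3(BJ)/def2-SVP, gas phase, on that level's own geometries and harmonic frequencies. A barrier with zero-point energy is the electronic barrier plus the change in the energy that vibrations retain at absolute zero. With zero-point energy the barrier of this step reads 76.3 kcal/mol, in electronic energy 79.5 kcal/mol: they differ by the correction, -3.2 kcal/mol. Over 325 counted steps of the class: a median correction of -3.1 kcal/mol, -4.3 kcal/mol to -2.0 kcal/mol for four in five; this step's correction lies inside that range. On a further step of the class take 3.1 kcal/mol off the electronic barrier and keep a margin of 1.2 kcal/mol: that held in at least four of five counted steps. Tried on this step: 79.5 kcal/mol with 3.1 kcal/mol taken off comes to 76.4 kcal/mol; the calculation gives 76.3 kcal/mol: 0.1 kcal/mol off, inside the margin.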